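The drawn structure is `C1(CSc2n[n:7][c:6]([n:8]2[N:5]=1)-[c:1]1[c:3](ccc[cH:9]1)[Cl:2])c1ccc(c(c1)O[C@@H]1CCOC1)OC`. Start at the methoxy group on the benzene ring, where the neighbouring ring carbon carries an oxygen linked to an oxolane ring. Opposite the methoxy carbon, the benzene ring joins a carbon of the thiadiazine ring. That carbon has a double bond to N5, N5 is bonded to N8, and a triazole carbon, a sulfur and a methylene group complete the ring. N8 also belongs to the fused triazole ring, and C6 of that triazole carries the chlorophenyl ring through C6-C1, the moving part. The step is a turn around the bond that joins two aromatic rings, through the flat form. Next to the axis, N7 is bare, N8 belongs to a fused ring, C9 bears a hydrogen and C3 bears a chlorine. In the flat form N8 lines up with C9, and N7 with C3.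

The forecaster began with the two neighbours of C6, the bare N7 with only its in-plane lone pair and the bridgehead N8 carrying N5. It judged this passage the easier of the two, with the chlorine on C3 beside the small N7 and H9 turned towards N8 and N5, whereas the opposite passage would have pushed chlorine into the fused ring at far greater cost. It still charged this passage a price: chlorine met the N7 lone pair at short range, though the wide exterior angles of the triazole gave some relief, and H9 had to squeeze past N8 and N5, perhaps with a mildly attractive contact to the lone pair on N5. Regained conjugation between the rings and splaying bond angles, it reasoned, would pay back part of that price. It therefore settled on a modest barrier, below that of a comparable ortho-chlorinated biaryl built from benzene-type rings. For the start, it balanced chlorine and N5, which held the rings apart, against conjugation, which resisted a perpendicular geometry, and committed to a clearly twisted form.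

OrbMol v2 (a neural network potential) provided energies and geometries. The calculation follows the chlorophenyl ring from the first minimum to the second minimum. The twist of one ring against the other moves from about 55° through 5° at the transition state to about 60°. The torsion angle N8-C6-C1-C3 measures -174° at the saddle. On the edge where N8 faces C9, the closest contact at the saddle point is N5···H9 at 2.13 Å. Where N7 passes C3, N7···Cl2 closes to 2.89 Å at the saddle. The potential approximates ωB97M-V in def2-TZVPD. C6-C1 comes to 1.48 Å at the saddle, against 1.47 Å in the first minimum and 1.47 Å in the second minimum. In the first minimum the angle C6-C1-C3 is 123°, at the transition state 123°, in the second minimum 122°. Counting starts at the starting form, in gas-phase electronic energy. This step has a 7.1 kcal/mol barrier. The barrier comes from a single initial conformer. The profile also carries 4.5 kcal/mol for the reverse step. Counted from the start, the final form is 2.6 kcal/mol higher. The passage with N8 facing C3 was not computed. On the barrier the forecaster offered 5.0 kcal/mol, which is 2.1 kcal/mol too low. On the twist at the start the forecaster named 53°, which is about 2° too narrow.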